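The bonds to be made and broken are read from the labelled reaction `O=[C:5]=[CH:3]/[CH:6]=[CH:4]\[CH:7]=[CH:2]\C1CCCC1>>O=[C:5]1[CH:3]=[CH:6][CH:4]=[CH:7][C@H:2]1C1CCCC1`. C5-C2 forms and closes the ring, and no bond breaks. C3-C6 rises to a double bond, and C4-C7 rises to a double bond. C5-C3 drops to a single bond, C6-C4 drops to a single bond, and C7-C2 drops to a single bond. The oxygen stays on C5 as a carbonyl group, and the cyclopentyl group stays on C2. The product carries a six-membered ring. The step drawn here, read from left to right, is a six-electron ring closure of a dienylketene to a cyclohexa-2,4-dienone. How high does the saddle point between these two structures stand? Does that height stay put when the kind of energy changes? And where does the step end?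

For all that comes next, unless something else is named, an energy here is an electronic energy at ωB97M-V/def2-TZVP on geometries from B3LYP-D3(BJ)/def2-SVP in the gas phase, and a barrier is counted from the minimum at the reactant end of the path. The ring closure meets a barrier in electronic energy above the minimum at the reactant end of the path at ωB97M-V/def2-TZVP//B3LYP-D3(BJ)/def2-SVP in the gas phase that comes to 9.2 kcal/mol. This bare figure is the starting point for a walk through the kinds of energy. With zero-point energy included, the step has a barrier in electronic energy with zero-point energy above the minimum at the reactant end of the path at ωB97M-V/def2-TZVP//B3LYP-D3(BJ)/def2-SVP in the gas phase that comes to 9.1 kcal/mol. Going from electronic energy to electronic energy with zero-point energy at B3LYP-D3(BJ)/def2-SVP in the gas phase moves the barrier, counted from the minimum at the reactant end of the path, by 0.1 kcal/mol, which counts as about the same. In enthalpy, the step has a barrier in enthalpy above the minimum at the reactant end of the path at ωB97M-V/def2-TZVP//B3LYP-D3(BJ)/def2-SVP in the gas phase that comes to 8.4 kcal/mol.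

The free energy of activation is the difference in free energy between the saddle point and the starting minimum, the quantity that enters the rate constant of the step. With harmonic vibrations throughout, the ring closure has a barrier in free energy (harmonic, 1 atm) above the minimum at the reactant end of the path at ωB97M-V/def2-TZVP//B3LYP-D3(BJ)/def2-SVP in the gas phase that comes to 10.2 kcal/mol. Going from electronic energy to free energy (harmonic, 1 atm) at B3LYP-D3(BJ)/def2-SVP in the gas phase moves the barrier, counted from the minimum at the reactant end of the path, by 1.0 kcal/mol, which counts as about the same. The treatment of the low modes is the next choice, and with it the calculation arrives at a barrier in free energy (low modes after Grimme, 1 atm) above the minimum at the reactant end of the path at ωB97M-V/def2-TZVP//B3LYP-D3(BJ)/def2-SVP in the gas phase that comes to 9.9 kcal/mol. The standard state remains as the last choice. The harmonic treatment then gives a barrier in free energy (harmonic, 1 M) above the minimum at the reactant end of the path at ωB97M-V/def2-TZVP//B3LYP-D3(BJ)/def2-SVP in the gas phase that comes to 10.2 kcal/mol. With the low modes treated as before, the step has a barrier in free energy (low modes after Grimme, 1 M) above the minimum at the reactant end of the path at ωB97M-V/def2-TZVP//B3LYP-D3(BJ)/def2-SVP in the gas phase that comes to 9.9 kcal/mol.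

Where does the path lead from the saddle point? The step shows a reaction energy of -29.2 kcal/mol in electronic energy between the minima at the two ends of the path at ωB97M-V/def2-TZVP//B3LYP-D3(BJ)/def2-SVP in the gas phase. The path carries a reaction energy of -28.7 kcal/mol in electronic energy between the minima at the two ends of the path at B3LYP-D3(BJ)/def2-SVP in the gas phase.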